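First thought on seeing `CC[B:5](CC)[C@@H:2]1[CH:4]=[CH:7][C:3](C(F)F)=[CH:6]1>>CC[B:5](CC)[C@H:4]1[CH:2]=[CH:6][C:3](C(F)F)=[CH:7]1`: where does the boron go? As drawn, from left to right, this step is a [1,5]-sigmatropic shift of a boryl group around a cyclopentadiene ring. The two sides of this step are mirror images of one molecule, which a drawing without stereo marks does not show: the step is degenerate. The ring has five atoms. B5 stands on C2 in the reactant and on C4 in the product, and its two ethyl groups stay on it. So B5-C4 forms and B5-C2 breaks. C4-C7 and C3-C6 drop to single bonds, while C2-C6 and C7-C3 rise to double bonds. The difluoromethyl group stands on C3 in both drawings.

What has to be known? How high is the barrier, how long are the two carbon-boron bonds at the transition state, and where does that point lie on the path?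

The forecaster reasoned that the empty p orbital on boron would allow a bridged arrangement over the edge between C2 and C4. Boron should interact with both carbons at once in that arrangement. The remaining three ring carbons should form an allyl-like fragment. The forecaster argued that the shift should be easy for an electron-deficient centre able to accept density from the diene. It expected the breaking and forming bonds to compensate each other in part through the bridging. The difluoromethyl group should be mildly electron-withdrawing and should make the fragment a weaker donor to boron. The forecaster expected this to lift the barrier a little above that of the unsubstituted parent. It guessed a figure for the barrier from these arguments.

The forecaster reasoned that C3 would be an internal diene carbon on both sides, so that reactant and product should lie close in energy. It expected a transition state midway along the path, with two nearly equal carbon-boron distances. The forecaster pictured both partial bonds stretched beyond a normal carbon-boron single bond. The breaking bond should be a shade longer than the forming one, the forecaster argued, because the product would be very slightly favoured or equal, but this mistakenly runs Hammond's postulate backwards: a favoured product implies an earlier transition state, with the forming bond the longer.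

Now the height of the climb. Energies are given in electronic energy at ωB97M-V/def2-TZVP//B3LYP-D3(BJ)/def2-SVP in the gas phase and a barrier is counted from the reactant at its lowest located minimum, unless something else is named. The calculation gives a 4.6 kcal/mol barrier at ωB97M-V/def2-TZVP//B3LYP-D3(BJ)/def2-SVP in the gas phase, in electronic energy, above the reactant at its lowest located minimum. The blind forecast of 14.0 kcal/mol for the barrier in electronic energy above the reactant at its lowest located minimum at ωB97M-V/def2-TZVP//B3LYP-D3(BJ)/def2-SVP in the gas phase was 9.4 kcal/mol too high.

Next, the bond that forms: what are its lengths? The optimised path has a B5-C4 distance of 1.62 Å at the product end of the path and a B5-C4 distance of 1.79 Å at the transition state. The forecast of 1.92 Å for B5-C4 was 0.13 Å too long, which counts as a hit.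

And the bond that breaks? Its computed lengths are a B5-C2 distance of 1.62 Å at the reactant end of the path and a B5-C2 distance of 1.81 Å at the transition state. The forecast of 1.94 Å for B5-C2 was 0.13 Å too long, which counts as a hit.

Lengths leave open what the electrons are doing, so what else has to be known about the saddle point? The bond orders are of Wiberg's kind, in the IAO basis and the charges are IAO charges, at B3LYP-D3(BJ)/def2-SVP. The migrating boron shows a charge of 0.33 e on B5 at the reactant end of the path and a charge of 0.28 e on B5 at the transition state. The carbon it leaves has a charge of -0.23 e on C2 at the reactant end of the path and a charge of -0.18 e on C2 at the transition state. The carbon it moves to has a charge of -0.14 e on C4 at the reactant end of the path and a charge of -0.19 e on C4 at the transition state.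

What of the ring bonds? The ring answers with a C2-C6 bond order of 1.32 and a C7-C3 bond order of 1.41. Beside them stand a C4-C7 bond order of 1.29 and a C3-C6 bond order of 1.40.

That leaves the two bonds to boron, and the question of position on the path. The saddle point has a B5-C4 bond order of 0.53 and a B5-C2 bond order of 0.50. B5-C4 has covered 55% of the way to its product bond order, and B5-C2 has covered 49% of the way to its product bond order. On average the two forming and breaking bonds stand at 52% of their change in bond order. The blind forecast that the transition state would be central holds: the transition state is central.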